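Look at the starting material with me, `C[C:5](=[C:2]=[O:3])/[C:6](O)=[CH:9]\C`. The forecaster thought first of a chain that closes onto itself. You can read the connectivity off the drawing. C5 carries a methyl group and is doubly bonded to C2, which is doubly bonded to O3. C6 carries the hydroxyl group and is doubly bonded to C9, which bears the other methyl group. C5 and C6 are already joined. Which bonds must appear? C6-C2 forms and C5-C9 forms, and the product is `C[C:5]12[C:2](=[O:3])[C:6]1(O)[CH:9]2C`, where two three-membered rings share the edge between C5 and C6. The reacting atoms form a ring of four.

How did the forecaster go on from there? The forecaster reasoned that two fused small rings, one with a carbonyl group in it, should cost a great deal of energy. It reasoned that the conjugation of the starting material would be given up as well, so the step should run strongly upward in energy. The forecaster inferred that the transition state would therefore lie late, with both new bonds expected to be quite short already. The forecaster argued that the hydroxyl oxygen on C6 could steady developing positive character there, and that C2 would be the electrophilic carbon of the ketene. The forecaster concluded that C6-C2 should be the tighter of the two contacts, and that C5-C9 should trail it somewhat. The forecaster judged that the distortion needed for such a closure would make the barrier high.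

Now to the calculation, geometry before energy. The saddle point it gives has 1.59 Å for C6-C2 and 2.18 Å for C5-C9 at the transition state, and the vibration that carries the molecule across it shows a single imaginary frequency of 535i cm-1. How do the two contacts end up? The calculation gives a C6-C2 distance of 1.46 Å at the product end of the path and a C5-C9 distance of 1.52 Å.

You will want bond orders next, and a word on terms belongs here: by bond order is meant the Wiberg bond order in the IAO basis, by charge the IAO charge, at B3LYP-D3(BJ)/def2-SVP. By that count the bond order of C6-C2 at the transition state, 0.72, is larger than that of C5-C9, 0.37. Measured against the product, C6-C2 has covered 68% of the way to its product bond order at the transition state, while C5-C9 has covered 38% of the way to its product bond order. And the two as a pair? The calculation says that on average the two forming bonds stand at 53% of their change in bond order. As for the course of the whole event, the path runs in one stage.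

How high is the pass? The convention comes before the value: energies are given in electronic energy at M06-2X/def2-TZVP//B3LYP-D3(BJ)/def2-SVP in the gas phase, unless something else is named, and a barrier is counted from the minimum at the reactant end of the path. The calculation gives a barrier of 55.7 kcal/mol in electronic energy above the minimum at the reactant end of the path at M06-2X/def2-TZVP//B3LYP-D3(BJ)/def2-SVP in the gas phase. For the step from end to end it gives a reaction energy of 14.7 kcal/mol in electronic energy between the minima at the two ends of the path at M06-2X/def2-TZVP//B3LYP-D3(BJ)/def2-SVP in the gas phase.

That leaves the comparison, item by item. On the height of the pass: the blind forecast of 38.0 kcal/mol for the barrier in electronic energy above the minimum at the reactant end of the path at M06-2X/def2-TZVP//B3LYP-D3(BJ)/def2-SVP in the gas phase came out 17.7 kcal/mol too low. On the place of the saddle point along the path: the blind forecast that the transition state would be late does not hold: the saddle point is central. On the contact at the hydroxyl-bearing carbon: the blind forecast of 1.85 Å for C6-C2 at the transition state came out 0.26 Å too long. On the contact between the two methyl-bearing carbons: the forecast of 2.02 Å for C5-C9 came out 0.16 Å too short.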